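The pentafluorophenyl member: `Fc1c(F)c(F)c([C:9]([C:8]2=[C:3]([CH3:1])CCC2)=[O:6])c(F)c1F>>Fc1c(F)c(F)c(/[C:9](=[C:8]2\CCC[C:3]2=[CH2:1])[OH:6])c(F)c1F`. The 3-fluorophenyl member: `Fc1cccc([C:9]([C:8]2=[C:3]([CH3:1])CCC2)=[O:6])c1>>Fc1cccc(/[C:9](=[C:8]2\CCC[C:3]2=[CH2:1])[OH:6])c1`. Taken from left to right as drawn, each of the two reactions is a [1,5] sigmatropic shift of hydrogen from a methyl group, cis to the carbonyl group, to the oxygen of an enone or enal, giving a dienol.

One group is swapped between the two reactions, and that is the aryl ring on C9: a ring with five fluorine atoms in the pentafluorophenyl member, and a ring with one fluorine atom, meta to the ring carbon attached to C9, in the 3-fluorophenyl member. On the left-hand side of each reaction stands the enone. It is built on a five-membered carbon ring with a double bond between C3 and C8. C3 carries the methyl carbon C1, and C8 carries the carbonyl carbon C9, which is double-bonded to O6. On the right-hand side stands the dienol, whose ring bears two double bonds pointing out of it: a methylene end at C3 and the enol carbon C9 at C8.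

The right-hand side has a new bond, H1-O6, which makes a hydroxyl group on C9. H1-C1 is lost from the methyl group. C1-C3 rises to a double bond, and so does C8-C9. C3-C8 drops to a single bond, and so does C9-O6. The changed ring sits directly on C9 on both sides, and C9 is an atom whose bonds change. The fluorine atoms lie further off, on that ring.

The reaction energies compared are electronic ones, for the gas phase; a difference of 1.0 kcal/mol or less is too close to call; above that, the lower reaction energy is the more negative or less positive one; both reaction energies are defined alike: the difference between the reactant and the product, each at its lowest located minimum, with the left-hand side subtracted; the same structures, those optimised at B3LYP-D3(BJ)/def2-SVP, are used at both levels. The pentafluorophenyl member's reaction energy at B3LYP-D3(BJ)/def2-SVP amounts to 11.6 kcal/mol, the 3-fluorophenyl member's to 12.1 kcal/mol; the two differ by 0.5 kcal/mol: too close to call. The reaction energies at ωB97M-V/def2-TZVP are 11.4 kcal/mol (the pentafluorophenyl member) and 12.8 kcal/mol (the 3-fluorophenyl member): the pentafluorophenyl member is lower in reaction energy by 1.4 kcal/mol. The 3-fluorophenyl member's reaction energy less the pentafluorophenyl member's equals the energy of an exchange on paper, in which the 3-fluorophenyl member's reaction runs forwards and the pentafluorophenyl member's backwards. On going from B3LYP-D3(BJ)/def2-SVP to ωB97M-V/def2-TZVP the reaction energy of the pentafluorophenyl member shifts by -0.2 kcal/mol, the one of the 3-fluorophenyl member by +0.7 kcal/mol; with its sign, the difference is +0.5 kcal/mol before and +1.4 kcal/mol after the change, 0.9 kcal/mol apart. The count for this class covers 148 pairs built from 120 reactions: by size, reaction energies shift by 0.8 kcal/mol in the median and differences change by 0.6 kcal/mol; eight in ten differences change by no more than 1.2 kcal/mol; for the 89 pairs that can be ranked at B3LYP-D3(BJ)/def2-SVP, the ranking at ωB97M-V/def2-TZVP is the same in 65, reversed in 1 and too close to call in 23; this pair was itself counted for the class. For a pair of the class that was not counted, carry the difference at B3LYP-D3(BJ)/def2-SVP over unchanged; eight times out of ten the difference at ωB97M-V/def2-TZVP lies within 1.2 kcal/mol of that; the lower member stays the lower in 65 of 89 pairs that can be ranked; one reaction energy alone shifts by 0.8 kcal/mol in the median, more than the 0.6 kcal/mol of a difference but short of double; whether either level is right in itself, these counts do not say. For this pair the rule is off by 0.9 kcal/mol, a miss within the 1.2 kcal/mol that covers eight pairs in ten; and a ranking is possible at ωB97M-V/def2-TZVP (the pentafluorophenyl member lower) but not at B3LYP-D3(BJ)/def2-SVP.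

How often such an estimate holds was counted on some computed cases of the class; for further cases it may hold less often.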